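Bonds to make and break, read off `C/[CH:9]=[CH:7]/[CH-:1][N+:3]#[C:2]C(F)(F)F>>C[C@H:9]1[CH:7]=[CH:1][N:3]=[C:2]1C(F)(F)F`: C2-C9 forms, and no bond is drawn as breaking. Around that new bond the drawing rearranges the chain: C1-C7 rises to a double bond, C2-N3 drops from a triple to a double bond and C7-C9 drops to a single bond. C1-N3 is drawn single on both sides. As drawn, the reactant has a formal minus on C1 and a formal plus on N3, and the product has neither. The new bond joins the two ends of the chain C2, N3, C1, C7, C9. The product `C[C@H]1C=CN=C1C(F)(F)F` holds a five-membered ring.

Now the one change. The reactant above is `C/[CH:9]=[CH:7]/[CH-:1][N+:3]#[C:2]C(F)(F)F`, with the trifluoromethyl group on C2 and the methyl group on C9. Swap the trifluoromethyl group for a 4-nitrophenyl group and the reactant is `C/[CH:9]=[CH:7]/[CH-:1][N+:3]#[C:2]c1ccc([N+](=O)[O-])cc1`. Everything else stays as drawn. The varied group is attached directly to C2, and C2 is one of the two atoms that gain the new bond. The swap therefore sits right on the reacting centre, with no spacer in between.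

Questions to keep in front of me: how high is the barrier in each member, how far has the new bond come at each transition state, and where does each step end?

Barrier to begin with. For all the energies here, the level is ωB97M-V/def2-TZVP//B3LYP-D3(BJ)/def2-SVP in the gas phase, the energies are given in electronic energy and a barrier is counted from the reactant at its lowest located minimum, unless something else is named. On the swap itself, going from the 4-nitrophenyl member to the trifluoromethyl member raises the barrier in electronic energy above the reactant at its lowest located minimum at ωB97M-V/def2-TZVP//B3LYP-D3(BJ)/def2-SVP in the gas phase by 3.3 kcal/mol, from 8.5 kcal/mol to 11.8 kcal/mol.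

Next, the two transition states, one bond to look at. C2-C9 is the bond drawn as forming, on the carbon that carries the varied group. For the wording of this part, by bond order is meant the Wiberg bond order in the IAO basis, at B3LYP-D3(BJ)/def2-SVP. How far has C2-C9 got in each member? The share of its change in bond order that C2-C9 has made at the transition state of the 4-nitrophenyl member, 26%, and that at the transition state of the trifluoromethyl member, 24%, are about the same. And where do the two saddle points sit along the path? The transition state is early in both members.

Then the far end of each step. The trifluoromethyl member ends at the ring drawn above, and the 4-nitrophenyl member ends at `C[C@@H:9]1[CH:7]=[CH:1][N:3]=[C:2]1c1ccc([N+](=O)[O-])cc1`, with its group still on C2. For these two end points, the reaction energy in electronic energy between the reactant and the product, each at its lowest located minimum at ωB97M-V/def2-TZVP//B3LYP-D3(BJ)/def2-SVP in the gas phase for the 4-nitrophenyl member, -50.2 kcal/mol, is lower than that for the trifluoromethyl member, -47.2 kcal/mol.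

For the pair of barriers on the geometries' own method, the barrier in electronic energy above the reactant at its lowest located minimum at B3LYP-D3(BJ)/def2-SVP in the gas phase for the 4-nitrophenyl member, 12.5 kcal/mol, is lower than that for the trifluoromethyl member, 13.8 kcal/mol.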